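Which bonds have to be made and broken in the step `[CH3:3][OH:6].CCC[CH:7]=[O:4]>>[CH2:3]=[O:6].CCC[CH2:7][OH:4]`? As drawn, from left to right, this step is an uncatalysed transfer of two hydrogens from an alcohol to a carbonyl group. The bonds to be made are H3-C7 and H6-O4; the bonds to be broken are H3-C3 and O6-H6. The alcohol is methanol, `[CH3:3][OH:6]`: C3 bears three hydrogens, H3 among them, and a single bond to O6, which carries H6. The carbonyl compound is butanal, `CCC[CH:7]=[O:4]`: C7 is the aldehyde carbon, bearing one hydrogen and a propyl chain, with a double bond to O4. C3-O6 rises to a double bond, and C7-O4 drops to a single bond. The products are formaldehyde, `[CH2:3]=[O:6]`, where C3 now bears two hydrogens, and butanol, `CCC[CH2:7][OH:4]`, where C7 now bears the former H3 and O4 bears the former H6.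

Both barriers count from the separated molecules, at B3LYP-D3(BJ)/def2-SVP in the gas phase, with geometries and harmonic frequencies of that level; in this class two molecules meet at the saddle point. A barrier with zero-point energy is the electronic barrier plus the change in the energy that vibrations retain at absolute zero. This step's barrier goes from 23.1 kcal/mol in electronic energy to 20.9 kcal/mol with zero-point energy: by -2.2 kcal/mol. Four in five of 131 counted steps of the class show a correction from -2.9 kcal/mol to -2.0 kcal/mol, median -2.4 kcal/mol; this step's correction lies inside that range. With 2.4 kcal/mol taken off, the electronic barrier met the barrier with zero-point energy within 0.5 kcal/mol in at least four of five counted steps; the same serves for a further step of the class. On this step the rule predicts 20.7 kcal/mol, the calculation finds 20.9 kcal/mol, 0.2 kcal/mol away, inside the margin.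

How often such an estimate holds was counted on some computed cases of the class; for further cases it may hold less often.

With the geometries unchanged, a better level, ωB97M-V/def2-TZVP, gives this step an electronic barrier of 31.4 kcal/mol.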